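`Br[c:2]1[n:10][n:3][cH:7][n:8][n:1]1.[CH:4]#[CH:6]>>Br[C@@:2]12[N:10]=[N:3][C@@H:7]([N:8]=[N:1]1)[CH:6]=[CH:4]2`

`Br[c:2]1[n:10][n:3][cH:7][n:8][n:1]1.CO[C:4]#[CH:6]>>CO[C:4]1=[CH:6][C@@H:7]2[N:3]=[N:10][C@@:2]1(Br)[N:1]=[N:8]2`

One class holds both reactions shown: taken from left to right as drawn, either one is a Diels-Alder reaction of an azine with an alkyne.

The hydrogen member and the methoxy member differ at one position: C4 of the alkyne bears a hydrogen atom in the hydrogen member and a methoxy group in the methoxy member. On the left-hand side of each reaction stand two molecules: the alkyne, with its C4-C6 triple bond, and a six-membered ring of C2, N10, N3, C7, N8 and N1, with bromine on C2 and hydrogen on C7. On the right-hand side stands one bicyclic molecule, with C2 and C7 as bridgeheads, linked through three bridges: N10 and N3, N1 and N8, C4 and C6. The right-hand side has two bonds that the left-hand side lacks, C2-C4 and C7-C6. No pair of bonded atoms comes fully apart. C4-C6 drops to a double bond. C2-N1, C2-N10, N8-C7 and N3-C7 drop to single bonds, and N1-N8 and N10-N3 rise to double bonds. The methoxy group sits through its oxygen on C4, an atom whose bonds change. On the left-hand side C4 is an alkyne carbon; on the right-hand side it is a doubly bonded carbon attached to the bromine-bearing bridgehead C2.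

The four reaction energies are electronic energies, computed for the gas phase; a reaction energy is, for both members, the difference between the separate, relaxed molecules of the two sides, left-hand side subtracted from right-hand side; which member has the lower, that is the more negative, reaction energy is said only for differences above 1.0 kcal/mol; the four numbers rest on the structures optimised at B3LYP-D3(BJ)/def2-SVP.

The hydrogen member has a reaction energy of -41.7 kcal/mol at B3LYP-D3(BJ)/def2-SVP, the methoxy member one of -46.9 kcal/mol: the methoxy member is lower in reaction energy by 5.2 kcal/mol.

At ωB97M-V/def2-TZVP the reaction energy of the hydrogen member is -41.5 kcal/mol and that of the methoxy member -48.1 kcal/mol: a difference of 6.6 kcal/mol, and the methoxy member lies lower.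

Run the methoxy member's reaction forwards and the hydrogen member's backwards, on paper: the energy of that exchange is the methoxy member's reaction energy less the hydrogen member's.

On going from B3LYP-D3(BJ)/def2-SVP to ωB97M-V/def2-TZVP the reaction energy of the hydrogen member shifts by +0.2 kcal/mol, the one of the methoxy member by -1.2 kcal/mol; with its sign, the difference is -5.2 kcal/mol before and -6.6 kcal/mol after the change, 1.4 kcal/mol apart.

For this class the count runs over 100 pairs, which draw on 84 reactions: the median sizes are 1.0 kcal/mol for the shift of a reaction energy and 0.9 kcal/mol for the change of a difference; in eight pairs out of ten the change stays at 1.2 kcal/mol or less; ranking is possible at B3LYP-D3(BJ)/def2-SVP for 82 pairs: at ωB97M-V/def2-TZVP the ranking comes out the same in 71, opposite in none, too close to call in 11; this pair is one of the pairs counted for the class.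

For a pair of the class that was not counted, the difference at ωB97M-V/def2-TZVP can be put equal to the one at B3LYP-D3(BJ)/def2-SVP, a rule that is off by 1.2 kcal/mol or less eight times out of ten; the ranking is kept in 71 of 82 ranked pairs; for a single reaction energy the median shift is 1.0 kcal/mol: above a difference's 0.9 kcal/mol, yet under twice that; the 1.2 kcal/mol reflects how the differences scatter, not how accurate either level is.

Held against that rule, this pair's difference changes by 1.4 kcal/mol, outside the rule's 1.2 kcal/mol; and the methoxy member keeps the lower reaction energy from B3LYP-D3(BJ)/def2-SVP to ωB97M-V/def2-TZVP.

How often such an estimate holds was counted on some computed cases of the class; for further cases it may hold less often.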